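`C[C:7](=[O:9])[C@H:6](C1OCCO1)[SiH:3](C)C`

Look first at C6. It carries the silicon Si3 of a dimethylsilyl group, a hydrogen and a dioxolane ring, and it stands next to the ketone carbon C7. C7 bears a methyl group and the carbonyl oxygen O9. As drawn, the step reads `C[C:7](=[O:9])[C@H:6](C1OCCO1)[SiH:3](C)C>>C/[C:7]([O:9][SiH:3](C)C)=[CH:6]\C1OCCO1`.

As drawn, from left to right, this step is a 1,3-shift of a silyl group from carbon to oxygen.

Si3-O9 forms and Si3-C6 breaks. C6-C7 rises to a double bond and C7-O9 drops to a single bond.

The forecaster pictured silicon bridging C6 and O9 at the transition state. It reasoned that silicon would tolerate this arrangement far better than carbon. The forecaster judged that the small dimethylsilyl group would offer little resistance at silicon. The forecaster reasoned that the acetal carbon on C6 would draw electrons and should mildly lower the barrier. The forecaster judged the height of the barrier from these points. For the overall energy, the forecaster reasoned that the step would trade a silicon-carbon bond and a carbonyl double bond for a silicon-oxygen bond and a carbon-carbon double bond. It reasoned that the strong silicon-oxygen bond would dominate and that the loss of the carbonyl would temper the gain. The step should therefore run clearly downhill.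

How high is the climb to the saddle point? For the figures that follow, energies are given in electronic energy at ωB97M-V/def2-TZVP//B3LYP-D3(BJ)/def2-SVP in the gas phase, unless something else is named, and a barrier is counted from the reactant at its lowest located minimum. The calculation gives a barrier in electronic energy above the reactant at its lowest located minimum at ωB97M-V/def2-TZVP//B3LYP-D3(BJ)/def2-SVP in the gas phase that comes to 29.1 kcal/mol. As for the height of the climb, the blind forecast of 33.0 kcal/mol for the barrier in electronic energy above the reactant at its lowest located minimum at ωB97M-V/def2-TZVP//B3LYP-D3(BJ)/def2-SVP in the gas phase lies 3.9 kcal/mol over the calculated value.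

What becomes of that figure with other kinds of energy? First on the ladder comes a barrier in electronic energy with zero-point energy above the reactant at its lowest located minimum at ωB97M-V/def2-TZVP//B3LYP-D3(BJ)/def2-SVP in the gas phase that comes to 28.2 kcal/mol. Next stands a barrier in enthalpy above the reactant at its lowest located minimum at ωB97M-V/def2-TZVP//B3LYP-D3(BJ)/def2-SVP in the gas phase that comes to 27.8 kcal/mol. The following rung is a barrier in free energy (harmonic, 1 atm) above the reactant at its lowest located minimum at ωB97M-V/def2-TZVP//B3LYP-D3(BJ)/def2-SVP in the gas phase that comes to 28.9 kcal/mol. The treatment of low modes after Grimme gives each vibration an entropy between that of a harmonic oscillator and that of a free rotor, closer to the rotor the softer the vibration, while zero-point energy and enthalpy stay harmonic. With that treatment the calculation has a barrier in free energy (low modes after Grimme, 1 atm) above the reactant at its lowest located minimum at ωB97M-V/def2-TZVP//B3LYP-D3(BJ)/def2-SVP in the gas phase that comes to 28.7 kcal/mol. The other standard state brings a barrier in free energy (harmonic, 1 M) above the reactant at its lowest located minimum at ωB97M-V/def2-TZVP//B3LYP-D3(BJ)/def2-SVP in the gas phase that comes to 28.9 kcal/mol, and beside it a barrier in free energy (low modes after Grimme, 1 M) above the reactant at its lowest located minimum at ωB97M-V/def2-TZVP//B3LYP-D3(BJ)/def2-SVP in the gas phase that comes to 28.7 kcal/mol.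

Now the same structures at other levels. The barrier in electronic energy above the reactant at its lowest located minimum in the gas phase, always with the saddle point and the minima on both sides as optimised at B3LYP-D3(BJ)/def2-SVP, comes to 31.5 kcal/mol at B3LYP-D3(BJ)/def2-SVP, 30.7 kcal/mol at B3LYP-D3(BJ)/def2-TZVP, 31.1 kcal/mol at M06-2X/6-31G(d), 30.5 kcal/mol at PBE0-D3(BJ)/def2-SVP and 29.1 kcal/mol at ωB97M-V/def2-TZVP. For the basis set, in electronic energy in the gas phase, the change from B3LYP-D3(BJ)/def2-SVP to B3LYP-D3(BJ)/def2-TZVP//B3LYP-D3(BJ)/def2-SVP moves the barrier, counted from the reactant at its lowest located minimum, by 0.8 kcal/mol, which counts as about the same. For a different functional and basis, in electronic energy in the gas phase, the change from B3LYP-D3(BJ)/def2-SVP to M06-2X/6-31G(d)//B3LYP-D3(BJ)/def2-SVP moves the barrier, counted from the reactant at its lowest located minimum, by 0.4 kcal/mol, which counts as about the same.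

Where does the step lead once silicon sits on oxygen? The path ends with a reaction energy in electronic energy between the minima at the two ends of the path at ωB97M-V/def2-TZVP//B3LYP-D3(BJ)/def2-SVP in the gas phase that comes to -7.0 kcal/mol. The same path also shows a reaction energy in electronic energy between the minima at the two ends of the path at B3LYP-D3(BJ)/def2-SVP in the gas phase that comes to -4.7 kcal/mol. The calculation adds a reaction energy in electronic energy between the separate, relaxed molecules of the two sides at ωB97M-V/def2-TZVP//B3LYP-D3(BJ)/def2-SVP in the gas phase that comes to -5.6 kcal/mol. The blind forecast of -14.0 kcal/mol for the reaction energy in electronic energy between the separate, relaxed molecules of the two sides at ωB97M-V/def2-TZVP//B3LYP-D3(BJ)/def2-SVP in the gas phase lies 8.4 kcal/mol under the calculated value.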